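How far along its path does the saddle point of this step lie, and where does this step stand among its like?

At the reactant end of the path, before any bond has started to change, the atoms stand as on the left side of this scheme: `Fc1cc(F)cc(-c2ccc[c:9]([N+:2]#[C-:7])c2)c1>>Fc1cc(F)cc(-c2ccc[c:9]([C:7]#[N:2])c2)c1`. As drawn, from left to right, this step is a rearrangement of an isocyanide to a nitrile.

The reactant, `[C-:7]#[N+:2][c:9]1cccc(-c2cc(F)cc(F)c2)c1`, consists of two benzene rings joined by a single carbon-carbon bond. One ring carries two fluorine atoms, each meta to that link, and no other group. The other ring carries the isocyano group, and the ring carbon that bears this group is C9. The group is attached through its nitrogen: C9 is bonded to N2, N2 is triply bonded to C7, and C7 is the terminal atom, bonded to nothing else. As drawn, N2 has a formal positive charge and C7 a formal negative charge.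

The product, `[N:2]#[C:7][c:9]1cccc(-c2cc(F)cc(F)c2)c1`, has the same two rings and the same two fluorine atoms, and it carries the cyano group at the same ring position. Here C9 is bonded to C7, C7 is triply bonded to N2, and N2 is the terminal atom. Neither atom of the group has a formal charge in this structure.

Between these two structures, C9-C7 forms and C9-N2 breaks. That makes one bond formed and one broken, both at C9. A triple bond joins the two atoms of the group on both sides of the scheme. The two atoms exchange their roles: the atom bonded to the ring is N2 in the reactant and C7 in the product.

What sits at the reacting atoms? C9 is a ring carbon, and its two ring neighbours each carry a hydrogen atom, so neither position next to C9 bears a substituent. One carbon atom bearing hydrogen lies between C9 and the ring carbon that carries the fluorinated ring, which places that ring meta to C9. The fluorine atoms stand on the fluorinated ring alone. The path from the saddle point leads down to these two structures, one at each end.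

At B3LYP-D3(BJ)/def2-SVP in the gas phase: electronic energies, counted from the minimum at the reactant end of the path; a bond's progress is the share made of its change in Wiberg bond order between the path's two ends. The barrier comes to 42.2 kcal/mol, the reaction energy to -19.1 kcal/mol. The saddle point in numbers: C9-C7 1.64 Å (bond order 0.68) and C9-N2 1.78 Å (bond order 0.45). 60%: so far, on the mean, the two forming and breaking bonds have come at the saddle point; over 195 steps of the class, computed alike, the median is 61%, and the middle eight tenths run from 53% to 62%: this step lies inside that span. Its class beside two others computed alike, in the order of their median reaction energies; each gives that median and the median of how far the bonds have come at the saddle points: 120 steps of the kind an epoxidation of an alkene by a peracid (the Prilezhaev reaction): -52.6 kcal/mol, 28%; this step's own class, 195 steps: -19.3 kcal/mol, 61%; 42 steps of the kind a Chugaev elimination: +2.6 kcal/mol, 45%.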